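`COC(OC)[C:3](=[C:9]=[O:5])[C:10](C)=[O:4].C[C:1]#[CH:2]>>COC(OC)[c:3]1[c:9](=[O:5])[c:1](C)[cH:2][o:4][c:10]1C`

`C[C:10](=[O:4])[C:3](C1CCCC1)=[C:9]=[O:5].C[C:1]#[CH:2]>>C[c:10]1[o:4][cH:2][c:1](C)[c:9](=[O:5])[c:3]1C1CCCC1`

The two reactions drawn here belong to one class: read from left to right, each is a [4+2] cycloaddition of an alpha-oxoketene with an alkyne to a 4H-pyran-4-one.

Both the dimethoxymethyl member and the cyclopentyl member start from the same alkyne, whose C1 carries a methyl group and whose C2 carries a hydrogen. Their alpha-oxoketenes share one reacting frame: C3 is double-bonded to the ketene carbon C9, which carries O5, and single-bonded to C10, the carbonyl carbon of an acetyl group with the oxygen O4. In both reactions two bonds form, O4-C2 and C9-C1, and these close a six-membered ring of O4, C2, C1, C9, C3 and C10. No bond breaks as drawn. Within the ring, O4-C10 drops to a single bond, C3-C9 drops to a single bond, C10-C3 rises to a double bond, and C2-C1 goes from a triple to a double bond. The group that is changed stands on C3, an atom that forms no new bond and lies next to C9, which does. In the dimethoxymethyl member, C3 carries a carbon bearing two methoxy groups and a hydrogen; in the cyclopentyl member, it carries a carbon of a saturated five-membered ring. Each product is a pyranone with the ring oxygen O4, the carbonyl oxygen O5 on C9, methyl groups on C1 and C10, a hydrogen on C2 and the member's own group on C3.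

Both members' barriers are counted from the separated molecules; no structure is optimised anew in the solvent model: the geometries are the gas-phase ones; no lower barrier is named where the two lie within 1.0 kcal/mol; the numbers compared are electronic energies at B3LYP-D3(BJ)/def2-SVP. In the gas phase the calculation gives 17.9 kcal/mol for the dimethoxymethyl member and 20.1 kcal/mol for the cyclopentyl member; the gap is 2.2 kcal/mol, and the lower barrier is the dimethoxymethyl member's. The dimethoxymethyl member's barrier stands at 19.5 kcal/mol and the cyclopentyl member's at 21.4 kcal/mol in a conductor-like polarizable continuum model of toluene; between the two lies a gap of 1.9 kcal/mol, the dimethoxymethyl member being the lower. From the gas phase to the conductor-like model of toluene the dimethoxymethyl member's barrier moves by +1.6 kcal/mol and the cyclopentyl member's by +1.3 kcal/mol; the gap, the cyclopentyl member's barrier less the dimethoxymethyl member's, goes from +2.2 kcal/mol to +1.9 kcal/mol: a move of 0.3 kcal/mol. Across 301 counted pairs of 218 reactions in this class, by size, the median move is 1.4 kcal/mol for a barrier and 0.2 kcal/mol for a gap, and eight gaps of ten move by 0.4 kcal/mol or less; of the 196 pairs with a called gap in the gas phase the order is the same in the conductor-like model of toluene for 181, the other way round for none and too close to call for 15; this pair is among those counted. As for a further pair of this class, the estimate of the gap in the conductor-like model of toluene is the gap in the gas phase, to within 0.4 kcal/mol in eight cases of ten; against a gap's 0.2 kcal/mol, a barrier's own median move is 1.4 kcal/mol: twice as much or more; what is counted is what the change of medium does to a pair's gap, not the error of the continuum model. For this pair the gap's move is 0.3 kcal/mol: within the 0.4 kcal/mol that covers eight cases of ten; and the order stands: the lower barrier is the dimethoxymethyl member's in the gas phase and in the conductor-like model of toluene.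

How often such an estimate holds was counted on some computed cases of the class; for further cases it may hold less often.

B3LYP-D3(BJ)/def2-SVP puts the gas-phase barriers too low: on the same geometries ωB97M-V/def2-TZVP gives 25.5 kcal/mol for the dimethoxymethyl member and 26.9 kcal/mol for the cyclopentyl member.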